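I start with what is drawn. The diene is `[CH2:9]=[CH:2]/[CH:6]=[CH:3]/c1ccco1`. Its chain runs C9, C2, C6, C3, and C3 carries the furan ring. C9 is a plain methylene end. The other molecule is `N#C/[CH:7]=[CH:8]/Cl`. C7 bears the cyano group and C8 bears the chlorine.

Next, the bonds. C9-C7 forms. C3-C8 forms. C2-C6 rises to a double bond. C9-C2 drops to a single bond, C6-C3 drops to a single bond, and C7-C8 drops to a single bond. The reacting atoms form a ring of six at the transition state, and its shape is endo. The product is `N#C[C@H]1CC=C[C@@H](c2ccco2)[C@@H]1Cl`, a cyclohexene with the furan ring, the chlorine and the cyano group on neighbouring carbons.

What would one expect before any number? The forecaster reasoned that the furan ring pushes electron density into the diene. It reasoned that the cyano group pulls density out of the alkene and that the chlorine adds a weaker pull. The forecaster concluded that such a pairing should give a moderate barrier, somewhat below that of an unsubstituted pair. For the reaction energy the forecaster argued that two pi bonds become two sigma bonds, so the step should release much energy. It thought that the lost conjugation between furan ring and diene would temper this slightly.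

Now I need an energy, and a convention for it: what follows is electronic energy at ωB97M-V/def2-TZVP on geometries from B3LYP-D3(BJ)/def2-SVP in the gas phase wherever nothing else is named, with each barrier counted from the separated molecules. For the climb to the saddle point I take from the calculation a 19.6 kcal/mol barrier in electronic energy above the separated molecules at ωB97M-V/def2-TZVP//B3LYP-D3(BJ)/def2-SVP in the gas phase. The blind forecast of 19.5 kcal/mol for the barrier in electronic energy above the separated molecules at ωB97M-V/def2-TZVP//B3LYP-D3(BJ)/def2-SVP in the gas phase came out 0.1 kcal/mol too low, which counts as a hit. The balance between the two sides is a reaction energy of -43.4 kcal/mol in electronic energy between the separate, relaxed molecules of the two sides at ωB97M-V/def2-TZVP//B3LYP-D3(BJ)/def2-SVP in the gas phase. On that quantity, the blind forecast of -34.0 kcal/mol for the reaction energy in electronic energy between the separate, relaxed molecules of the two sides at ωB97M-V/def2-TZVP//B3LYP-D3(BJ)/def2-SVP in the gas phase came out 9.4 kcal/mol too high.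

From where do I count? The two partners can form a complex on the way in, and that is a second starting point. From it the computed value is a 22.1 kcal/mol barrier in electronic energy above the complex of the two partners at ωB97M-V/def2-TZVP//B3LYP-D3(BJ)/def2-SVP in the gas phase. At the geometry's own level, counted from the complex of the two partners the barrier in electronic energy at B3LYP-D3(BJ)/def2-SVP in the gas phase is 4.3 kcal/mol higher than counted from the separated molecules. One caution: in a basis of this size each partner borrows the other's basis functions once the two are close, which lowers the complex and the transition state by a few kcal/mol against the separated molecules (basis-set superposition).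

Then the level of theory, geometries kept. Side by side, on the geometries optimised at B3LYP-D3(BJ)/def2-SVP, the saddle point's and those of the minima on both sides, the barrier in electronic energy above the separated molecules in the gas phase comes to 13.7 kcal/mol at B3LYP-D3(BJ)/def2-SVP, 15.8 kcal/mol at M06-2X/6-31G(d), 11.7 kcal/mol at PBE0-D3(BJ)/def2-SVP, 15.0 kcal/mol at PBE0-D3(BJ)/def2-TZVP and 19.6 kcal/mol at ωB97M-V/def2-TZVP. I go through the shifts one at a time. Set against B3LYP-D3(BJ)/def2-SVP, M06-2X/6-31G(d)//B3LYP-D3(BJ)/def2-SVP raises the barrier, counted from the separated molecules, by 2.1 kcal/mol, both in electronic energy in the gas phase. Set against B3LYP-D3(BJ)/def2-SVP, PBE0-D3(BJ)/def2-SVP//B3LYP-D3(BJ)/def2-SVP lowers the barrier, counted from the separated molecules, by 2.0 kcal/mol, both in electronic energy in the gas phase. Set against B3LYP-D3(BJ)/def2-SVP, PBE0-D3(BJ)/def2-TZVP//B3LYP-D3(BJ)/def2-SVP raises the barrier, counted from the separated molecules, by 1.3 kcal/mol, both in electronic energy in the gas phase.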